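Start with the frontier orbitals of the two molecules in `CC[C:3]#[N+:4][N-:8]C.CC(=O)[N:6]=[C:1]=O>>CC[c:3]1[n:4][n:8](C)[c:1](=O)[n:6]1C(C)=O`, where partner A is `CC[C:3]#[N+:4][N-:8]C`, which bears C3, N4 and N8, and partner B is `CC(=O)[N:6]=[C:1]=O`, which bears C1 and N6. Partner A has the HOMO of partner A at -5.7 eV at B3LYP-D3(BJ)/def2-SVP and the LUMO of partner A at -0.3 eV at B3LYP-D3(BJ)/def2-SVP. Partner B has the HOMO of partner B at -8.0 eV at B3LYP-D3(BJ)/def2-SVP and the LUMO of partner B at -1.4 eV at B3LYP-D3(BJ)/def2-SVP. Which pairing of filled and empty orbital sits closer? The gap from the HOMO of partner B to the LUMO of partner A at B3LYP-D3(BJ)/def2-SVP, 7.7 eV, is larger than the gap from the HOMO of partner A to the LUMO of partner B at B3LYP-D3(BJ)/def2-SVP, 4.3 eV.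

As drawn, from left to right, this step is a 1,3-dipolar cycloaddition of a nitrile imine to an isocyanate.

Now the drawing. In partner A, C3 is triple-bonded to N4, N4 carries a formal positive charge and N8 a formal negative charge. In partner B, C1 stands between N6 and its oxygen, double-bonded to both. Two new bonds form, C3-N6 and N8-C1, and they close a ring of five atoms: C3, N4, N8, C1 and N6. C3 carries the ethyl group, N8 the methyl group and N6 the acetyl group. Do the two new bonds appear in one stage, and which comes on sooner? How far has each come at the transition state? Which way does charge move?

The path runs in one stage, and along the path N8-C1 changes before C3-N6. The optimised saddle point has C3-N6 at 2.87 Å and N8-C1 at 2.09 Å at the transition state. For comparison, the finished ring has C3-N6 at 1.41 Å at the product end of the path and N8-C1 at 1.37 Å.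

By bond order is meant the Wiberg bond order in the IAO basis, by charge the IAO charge, at B3LYP-D3(BJ)/def2-SVP. In those terms, the bond order of N8-C1 at the transition state, 0.27, is larger than that of C3-N6, 0.02. C3-N6 has made 2% of its change in bond order at the transition state, and N8-C1 has made 22% of its change in bond order. The two forming bonds have made 12% of their change in bond order on average, and the transition state is early. Among the bonds already present, the saddle point has N4-N8 with a bond order of 1.34 at the transition state, C3-N4 with a bond order of 2.32 and N6-C1 with a bond order of 1.69.

And the charge? Partner A has given up 0.25 e of charge at the transition state, and partner B has taken up 0.25 e of charge at the transition state.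

Energies next. The level is ωB97M-V/def2-TZVP//B3LYP-D3(BJ)/def2-SVP in the gas phase, the energies are given in free energy (harmonic, 1 atm) and a barrier is counted from the complex of the two partners, unless something else is named. What does it cost to bend each partner into shape? The electronic distortion energy of partner B at B3LYP-D3(BJ)/def2-SVP in the gas phase, 14.9 kcal/mol, is larger than that of partner A, 5.4 kcal/mol. Against that stands an electronic interaction energy of -22.0 kcal/mol between the two distorted partners at the transition state at B3LYP-D3(BJ)/def2-SVP in the gas phase.

How high is the climb? The calculation gives a 9.0 kcal/mol barrier at ωB97M-V/def2-TZVP//B3LYP-D3(BJ)/def2-SVP in the gas phase, in free energy (harmonic, 1 atm), above the complex of the two partners.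

Where does the step end? The path closes with a reaction energy of -69.6 kcal/mol at ωB97M-V/def2-TZVP//B3LYP-D3(BJ)/def2-SVP in the gas phase, in free energy (harmonic, 1 atm), between the minima at the two ends of the path.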